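`[CH:9]#[N+:1][NH-:2].FC(F)(F)[N:6]=[CH2:8]`

What bonds change in the ring of five atoms C9, N1, N2, C8 and N6 in the step `[CH:9]#[N+:1][NH-:2].FC(F)(F)[N:6]=[CH2:8]>>FC(F)(F)[N:6]1[CH:9]=[N:1][NH:2][CH2:8]1`?

As drawn, from left to right, this step is a 1,3-dipolar cycloaddition of a nitrile imine to an imine.

The ring is assembled from two molecules. Three of its atoms come from `[CH:9]#[N+:1][NH-:2]`, the nitrile imine: C9 carries one hydrogen and a triple bond to N1, N1 carries the positive formal charge, and N2 carries one hydrogen and the negative formal charge. The other two come from `[CH2:8]=[N:6]C(F)(F)F`, the imine: N6 bears the trifluoromethyl group and a double bond to the methylene end C8. On the product side stands one molecule, `FC(F)(F)[N:6]1[CH:9]=[N:1][NH:2][CH2:8]1`, with no formal charge on any atom. Two bonds are new there: C9-N6 joins the carbon end of the nitrile imine to the imine nitrogen, and N2-C8 joins the negatively charged nitrogen to the methylene carbon. C9-N1 drops to a double bond, and N6-C8 drops to a single bond. No bond between ring atoms is gone.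

The class is one in which two molecules become one; the geometries, the harmonic frequencies and the energies all come from one level, B3LYP-D3(BJ)/def2-SVP in the gas phase; both reaction energies are taken between the separate, relaxed molecules of the two sides, the reactant side's energy being taken off the product side's. This step has an electronic reaction energy of -61.1 kcal/mol; with zero-point energy it stands at -55.1 kcal/mol: a correction of +6.0 kcal/mol. Joining two molecules into one turns part of their free motion into vibrations; each vibration holds zero-point energy even at absolute zero, and the product side carries more of that energy. Leaving the class aside and counting all 22,029 computed steps in which two molecules become one, none larger than 28 non-hydrogen atoms, the corrections centre on a median of +4.5 kcal/mol, with four in five between +3.4 kcal/mol and +5.6 kcal/mol; for a similar step of a class not counted here: add 4.5 kcal/mol to its electronic reaction energy; margin 1.1 kcal/mol. That margin comes from the classes counted, most of them cycloadditions, and holds less often outside them. For the 49 steps counted in this class alone the correction has a median of +5.3 kcal/mol and spans +4.6 kcal/mol to +6.3 kcal/mol in four cases of five; the step told here stands inside that range. With the class known, add 5.3 kcal/mol to a further step's electronic reaction energy to get the one with zero-point energy, with a margin of 1.0 kcal/mol (how far that range reaches from its median); neither margin says how accurate a reaction energy is at this level: each measures the spread of the correction. Worked on this step, the rule by the count of molecules gives -56.6 kcal/mol; computed: -55.1 kcal/mol; 1.5 kcal/mol apart, outside the count's margin of 1.1 kcal/mol. With the class known, -61.1 kcal/mol plus 5.3 kcal/mol comes to -55.8 kcal/mol, which leaves 0.7 kcal/mol to the computed -55.1 kcal/mol, inside the class's margin of 1.0 kcal/mol; on this step the class's rule is the closer of the two.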